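`F[C:8]([CH:6]=[CH2:7])=[CH2:3].C/[CH:4]=[CH:5]/C#N`

What has to happen to the atoms before any energy is worth asking for? Two bonds form, C7-C5 and C3-C4, between the diene `F[C:8]([CH:6]=[CH2:7])=[CH2:3]` and an alkene. Inside the diene, C7-C6 and C8-C3 each drop to a single bond, and C6-C8 rises to a double bond. In the alkene, C5-C4 drops to a single bond. The drawn product is a six-membered ring.

Two alkenes are set against each other. The cyano member uses `C/[CH:4]=[CH:5]/C#N` and the nitro member uses `C/[CH:4]=[CH:5]/[N+](=O)[O-]`. The group that varies stands on C5, an atom that takes up one of the new bonds. C4 carries a methyl group in both members, and the fluorine of the diene stays on C8 throughout.

What is open, then? How high is each barrier? Which of the two new bonds has come further at the saddle point? What charge sits on the carbon that bears the varied group? Where does each reaction end?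

Energies need a convention: the level is ωB97M-V/def2-TZVP//B3LYP-D3(BJ)/def2-SVP in the gas phase and the energies are given in electronic energy, unless something else is named; a barrier is counted from the separated molecules. On that footing, from the nitro member to the cyano member the barrier in electronic energy above the separated molecules at ωB97M-V/def2-TZVP//B3LYP-D3(BJ)/def2-SVP in the gas phase goes up by 4.3 kcal/mol, from 18.7 kcal/mol to 23.0 kcal/mol.

Now the transition states. In both members the reacting atoms form a ring of six atoms, and the approach is endo. A word on terms is needed here: by bond order is meant the Wiberg bond order in the IAO basis, by charge the IAO charge, at B3LYP-D3(BJ)/def2-SVP. How far along the path does the saddle point lie? According to the computed bond orders, the transition state is early in both members.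

The varied group stands on C5. The bond to ask about next is C7-C5, set against C3-C4. For the nitro compound the calculation finds that at the transition state of the nitro member, C7-C5 is less advanced than C3-C4. Does anything in these bonds separate the two members? Set side by side, the two members are about the same in the share of its change in bond order that C7-C5 has made, the share of its change in bond order that C3-C4 has made, the charge on C7, the charge on C3 and the charge on C4, all at the transition state.

That leaves C5 itself, the one reacting atom still to be looked at. In the optimised structures, the charge on C5 at the transition state of the cyano member, -0.21 e, is more negative than that at the transition state of the nitro member, -0.13 e.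

Where does each step end? For the two cyclohexene products, the reaction energy in electronic energy between the separate, relaxed molecules of the two sides at ωB97M-V/def2-TZVP//B3LYP-D3(BJ)/def2-SVP in the gas phase for the cyano member, -45.9 kcal/mol, is higher than that for the nitro member, -48.9 kcal/mol.

One question remains: what does the comparison of barriers look like at the level of the geometries themselves? There, the barrier in electronic energy above the separated molecules at B3LYP-D3(BJ)/def2-SVP in the gas phase for the nitro member, 11.8 kcal/mol, is lower than that for the cyano member, 17.0 kcal/mol.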